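On the diene `CC[C:9]([CH:3]=[CH2:5])=[CH2:2]` an ethyl group sits on C9, and C9 is joined to the methylene end C2 and to C3, which carries the methylene end C5. On `CC/[CH:1]=[N:4]/C` the imine carbon C1 carries an ethyl group and N4 carries a methyl group. Read as drawn, the whole step is `CC[C:9]([CH:3]=[CH2:5])=[CH2:2].CC/[CH:1]=[N:4]/C>>CC[C:9]1=[CH:3][CH2:5][C@H:1](CC)[N:4](C)[CH2:2]1`.

As drawn, from left to right, this step is a hetero-Diels-Alder reaction of a diene with a heterodienophile.

Two bonds form, C5-C1 and C2-N4, and they close a six-membered ring. C1-N4, C9-C2 and C5-C3 each drop to a single bond, and C3-C9 rises to a double bond.

The forecaster reasoned that the ethyl group on C9 should make the diene somewhat more nucleophilic. It argued that the imine should still be a sluggish partner, with only a methyl group on nitrogen and no acid to protonate it. The diene would also have to take up its cisoid shape at a small cost. The forecaster concluded that the barrier should stand slightly above that of the simplest hydrocarbon cycloaddition. The forecaster expected the step to release energy, since two pi bonds should become two sigma bonds. It reasoned that the release should be smaller than in the all-carbon case, with a strong imine pi bond given up and a weaker carbon-nitrogen sigma bond made.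

So how high is the climb? Here the level is ωB97M-V/def2-TZVP//B3LYP-D3(BJ)/def2-SVP in the gas phase, energies are told in electronic energy and a barrier is measured from the separated molecules, save where something else is named. This step's numbers are for its endo transition state, which lies above the exo one. For the way up to the saddle point, the calculation finds a barrier of 28.4 kcal/mol in electronic energy above the separated molecules at ωB97M-V/def2-TZVP//B3LYP-D3(BJ)/def2-SVP in the gas phase. The blind forecast of 27.0 kcal/mol for the barrier in electronic energy above the separated molecules at ωB97M-V/def2-TZVP//B3LYP-D3(BJ)/def2-SVP in the gas phase came out 1.4 kcal/mol too low, which counts as a hit.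

Zero-point energy is the first correction a chemist would look at. With it, the step shows a barrier of 30.1 kcal/mol in electronic energy with zero-point energy above the separated molecules at ωB97M-V/def2-TZVP//B3LYP-D3(BJ)/def2-SVP in the gas phase. The enthalpy of activation is the heat content of the saddle point minus that of the separated starting molecules, with their vibrations and thermal motion counted in. On that count, the computed step has a barrier of 29.3 kcal/mol in enthalpy above the separated molecules at ωB97M-V/def2-TZVP//B3LYP-D3(BJ)/def2-SVP in the gas phase. Free energy is the next kind to consider, and there the saddle point stands at a barrier of 43.1 kcal/mol in free energy (harmonic, 1 atm) above the separated molecules at ωB97M-V/def2-TZVP//B3LYP-D3(BJ)/def2-SVP in the gas phase. Treating the low modes after Grimme brings a barrier of 43.9 kcal/mol in free energy (low modes after Grimme, 1 atm) above the separated molecules at ωB97M-V/def2-TZVP//B3LYP-D3(BJ)/def2-SVP in the gas phase. Changing the standard state then gives a barrier of 41.2 kcal/mol in free energy (harmonic, 1 M) above the separated molecules at ωB97M-V/def2-TZVP//B3LYP-D3(BJ)/def2-SVP in the gas phase, and with the Grimme treatment a barrier of 42.0 kcal/mol in free energy (low modes after Grimme, 1 M) above the separated molecules at ωB97M-V/def2-TZVP//B3LYP-D3(BJ)/def2-SVP in the gas phase. Seen from the level of the geometries, going from electronic energy to free energy (harmonic, 1 atm) at B3LYP-D3(BJ)/def2-SVP in the gas phase raises the barrier, counted from the separated molecules, by 14.7 kcal/mol.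

Now hold the geometries fixed and change only the method for the energy. The barrier in electronic energy above the separated molecules in the gas phase, always with the saddle point and the minima on both sides as optimised at B3LYP-D3(BJ)/def2-SVP, comes to 22.0 kcal/mol at B3LYP-D3(BJ)/def2-SVP, 25.7 kcal/mol at B3LYP-D3(BJ)/def2-TZVP, 22.9 kcal/mol at PBE0-D3(BJ)/def2-TZVP, 25.8 kcal/mol at ωB97X-D/def2-SVP and 28.4 kcal/mol at ωB97M-V/def2-TZVP. Each of the other levels can be read against the one that made the geometries. First, set against B3LYP-D3(BJ)/def2-SVP, B3LYP-D3(BJ)/def2-TZVP//B3LYP-D3(BJ)/def2-SVP raises the barrier, counted from the separated molecules, by 3.7 kcal/mol; both barriers are in electronic energy in the gas phase. Next, set against B3LYP-D3(BJ)/def2-SVP, PBE0-D3(BJ)/def2-TZVP//B3LYP-D3(BJ)/def2-SVP moves the barrier, counted from the separated molecules, by 0.9 kcal/mol: the two values count as about the same; both barriers are in electronic energy in the gas phase. Finally, set against B3LYP-D3(BJ)/def2-SVP, ωB97X-D/def2-SVP//B3LYP-D3(BJ)/def2-SVP raises the barrier, counted from the separated molecules, by 3.8 kcal/mol; both barriers are in electronic energy in the gas phase.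

That leaves the product. The step ends with a reaction energy that comes to -27.9 kcal/mol in electronic energy between the minima at the two ends of the path at ωB97M-V/def2-TZVP//B3LYP-D3(BJ)/def2-SVP in the gas phase. The same path also shows a reaction energy that comes to -28.2 kcal/mol in electronic energy between the minima at the two ends of the path at B3LYP-D3(BJ)/def2-SVP in the gas phase. The separated molecules give a reaction energy that comes to -32.5 kcal/mol in electronic energy between the separate, relaxed molecules of the two sides at ωB97M-V/def2-TZVP//B3LYP-D3(BJ)/def2-SVP in the gas phase. The blind forecast of -31.0 kcal/mol for the reaction energy in electronic energy between the separate, relaxed molecules of the two sides at ωB97M-V/def2-TZVP//B3LYP-D3(BJ)/def2-SVP in the gas phase came out 1.5 kcal/mol too high, which counts as a hit.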